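Notes for later, on this one step: `[CH:8]#[N+:2][NH-:9].CCOC(=O)C[C:1]#[CH:6]>>CCOC(=O)C[c:1]1[nH:9][n:2][cH:8][cH:6]1`.

The forecaster thought that this step should be strongly exergonic. It reasoned that two pi bonds would give way to two new bonds, and that a new ring would be gained as well. The forecaster concluded that the saddle point should therefore sit early, with both forming bonds still long.

Now the drawing itself. N2 stands between C8 and N9 and has a triple bond to C8. N2 carries the positive formal charge and N9 the negative one. C1 and C6 are the two alkyne carbons: C6 is the terminal one, and C1 carries the methylene that leads to the ester group. C8-C6 and N9-C1 form, and a five-membered ring closes from C1, N9, N2, C8 and C6.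

As drawn, from left to right, this step is a 1,3-dipolar cycloaddition of a nitrile imine to an alkyne.

For the names used below, partner A is `[CH:8]#[N+:2][NH-:9]`, which bears N2, C8 and N9, and partner B is `[CH:6]#[C:1]CC(=O)OCC`, which bears C1 and C6.

Back to the forecast, on the two new contacts. The forecaster reasoned that C8 would be the more nucleophilic terminus, with the larger orbital coefficient. It expected C8 to prefer C6, the unsubstituted alkyne carbon. C8-C6 should therefore be the shorter contact at the transition state. N9-C1 should be the longer one, since N9 would have to reach the substituted carbon C1.

Then the height of the barrier. The forecaster judged partner A to be small and highly reactive with no stabilising substituents, so the electronic barrier should be low. It reasoned that the entropy lost on bringing two molecules together would then raise the barrier in free energy.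

On to the calculation. The path has a single stage, and the calculation locates its saddle point with a single imaginary frequency of 431i cm-1.

Start with the contact between the carbons: the optimised structure has C8-C6 measuring 2.36 Å at the transition state. The forecast of 2.22 Å for C8-C6 was 0.14 Å too short, which counts as a hit.

The nitrogen end of the ring closure comes in with N9-C1 measuring 2.36 Å. The forecast of 2.48 Å for N9-C1 was 0.12 Å too long, which counts as a hit.

For scale, the finished ring has C8-C6 measuring 1.42 Å at the product end of the path and N9-C1 measuring 1.36 Å. In the motion across the saddle point, C8-C6 makes up 60% of the stretching of the two forming bonds in the imaginary mode, and N9-C1 makes up 40% of the stretching of the two forming bonds in the imaginary mode.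

Next, how far the bonding has come, which needs a convention: by bond order is meant the Wiberg bond order in the IAO basis, by charge the IAO charge, at B3LYP-D3(BJ)/def2-SVP. The two new bonds stand at a C8-C6 bond order of 0.25 at the transition state and an N9-C1 bond order of 0.21. Inside the partners the same structure has an N2-N9 bond order of 1.50, a C8-N2 bond order of 2.15 and a C6-C1 bond order of 2.63. Counted against the whole path, C8-C6 has made 18% of its change in bond order, and N9-C1 has made 16% of its change in bond order. The two forming bonds have made 17% of their change in bond order on average. The blind forecast that the transition state would be early holds: the transition state is early.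

Turning to the frontier orbitals of the two partners, the gap from the HOMO of partner A to the LUMO of partner B at B3LYP-D3(BJ)/def2-SVP, 6.5 eV, and the gap from the HOMO of partner B to the LUMO of partner A at B3LYP-D3(BJ)/def2-SVP, 6.7 eV, are about the same.

Now the energies, where the reasoning needs a convention of its own: unless something else is named, barriers are counted from the separated molecules and given in free energy (harmonic, 1 atm), in the gas phase, at ωB97M-V/def2-TZVP//B3LYP-D3(BJ)/def2-SVP. What does it cost to bring each partner into its saddle-point shape? The electronic distortion energy of partner B at B3LYP-D3(BJ)/def2-SVP in the gas phase, 7.1 kcal/mol, is smaller than that of partner A, 10.7 kcal/mol. Set against the attraction between the partners, the 10.7 kcal/mol of electronic energy to distort partner A, the 7.1 kcal/mol of electronic energy to distort partner B and the electronic interaction energy of -15.2 kcal/mol between them add up to the barrier of 2.6 kcal/mol in electronic energy above the separated molecules at B3LYP-D3(BJ)/def2-SVP in the gas phase.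

The whole step, from the reactants to the finished ring, carries a -94.6 kcal/mol reaction energy between the separate, relaxed molecules of the two sides, in free energy (harmonic, 1 atm) at ωB97M-V/def2-TZVP//B3LYP-D3(BJ)/def2-SVP in the gas phase.

Last comes the climb to the saddle point: one set of structures, the saddle point and the minima on both sides as optimised at B3LYP-D3(BJ)/def2-SVP, gives a barrier in free energy (harmonic, 1 atm) above the separated molecules in the gas phase of 16.2 kcal/mol at B3LYP-D3(BJ)/def2-SVP, 15.2 kcal/mol at B3LYP-D3(BJ)/6-31G(d), 19.7 kcal/mol at M06-2X/6-311+G(d,p), 17.5 kcal/mol at M06-2X/6-31G(d) and 20.3 kcal/mol at ωB97M-V/def2-TZVP. The blind forecast of 21.0 kcal/mol for the barrier in free energy (harmonic, 1 atm) above the separated molecules at ωB97M-V/def2-TZVP//B3LYP-D3(BJ)/def2-SVP in the gas phase was 0.7 kcal/mol too high, which counts as a hit.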